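For the step `FC[C:8]#[CH:7].C[S:1][OH:6]>>C[S@:1]([C:8](CF)=[CH2:7])=[O:6]`, how far has each reacting bond come at the transition state, and how high is the barrier to reach it?

As drawn, from left to right, this step is a syn addition of a sulfenic acid to an alkyne over five centres, giving the vinyl sulfoxide.

Partner A is `[CH:7]#[C:8]CF`, which bears C7 and C8, and partner B is `C[S:1][OH:6]`, which bears S1, O6 and H6.

The answer starts from the drawing. In partner A, C7 is the terminal carbon of the alkyne and carries a hydrogen of its own, while C8 carries the fluoromethyl group. In partner B, S1 carries a methyl group and O6, and O6 carries H6, the one hydrogen that moves. Two bonds must form, C7-H6 and C8-S1, and one must break, O6-H6. C7-C8 is drawn triple in partner A and double in the product, and S1-O6 is drawn single in partner B and double in the product. C7 ends as a methylene end with two hydrogens, and S1 ends bonded to the methyl group, to C8 and to O6 as a sulfoxide.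

Two things are open from the structures alone. Does the step pass through an intermediate, and does H6 leave O6 in a separate event from its arrival on C7?

On the first question, the path runs in one stage.

How long are the three reacting bonds at the top of the path? The optimised structure shows lengths of 1.44 Å for C7-H6 and 2.37 Å for C8-S1 and 1.17 Å for O6-H6 at the transition state. The breaking bond starts from an O6-H6 distance of 0.98 Å at the reactant end of the path. The two new bonds end at a C7-H6 distance of 1.09 Å at the product end of the path and a C8-S1 distance of 1.83 Å.

Lengths of different bonds are hard to set side by side, and a common scale is needed. Here, by bond order is meant the Wiberg bond order in the IAO basis, by charge the IAO charge, at B3LYP-D3(BJ)/def2-SVP. The structure at the top carries C7-H6 with a bond order of 0.37 at the transition state, C8-S1 with a bond order of 0.38 and O6-H6 with a bond order of 0.51. The alkyne bond stands as C7-C8 with a bond order of 2.36.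

How far has each bond travelled from its start? C7-H6 has covered 38% of the way to its product bond order; C8-S1 has covered 44% of the way to its product bond order; O6-H6 has covered 39% of the way to its product bond order. Where, then, does this point lie between reactant and product? The three forming and breaking bonds have made 40% of their change in bond order on average, and this is a central transition state.

Now the second question, on the moving hydrogen. Along the path O6-H6 and C7-H6 change together, and at the transition state, O6-H6 and C7-H6 are about equally far along.

Which partner gives electrons as the bonds change? Partner B has given up 0.18 e of charge at the transition state, and partner A has taken up 0.18 e of charge at the transition state. Among the frontier orbitals, the gap from the HOMO of partner B to the LUMO of partner A at B3LYP-D3(BJ)/def2-SVP, 6.2 eV, is smaller than the gap from the HOMO of partner A to the LUMO of partner B at B3LYP-D3(BJ)/def2-SVP, 7.7 eV.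

What remains is the energy of the passage and of its end point. For these numbers, the level is ωB97M-V/def2-TZVP//B3LYP-D3(BJ)/def2-SVP in the gas phase, the energies are given in electronic energy and a barrier is counted from the complex of the two partners, unless something else is named. The calculation gives a barrier of 17.8 kcal/mol in electronic energy above the complex of the two partners at ωB97M-V/def2-TZVP//B3LYP-D3(BJ)/def2-SVP in the gas phase. The step closes with a reaction energy of -25.9 kcal/mol in electronic energy between the minima at the two ends of the path at ωB97M-V/def2-TZVP//B3LYP-D3(BJ)/def2-SVP in the gas phase.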